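`C/[N:5]=[N+:1](\C)[N-:4]C.C[Se][CH:7]=[CH2:6]>>C[Se][C@H:7]1[N:4](C)[N:1](C)[N:5](C)[CH2:6]1`

`C/[N:5]=[N+:1](\C)[N-:4]C.N#CC[CH:7]=[CH2:6]>>C[N:5]1[N:1](C)[N:4](C)[C@@H:7](CC#N)[CH2:6]1`

As drawn, from left to right, either reaction is a 1,3-dipolar cycloaddition of an azimine to an alkene.

The azimine is the same in the methylseleno member and the cyanomethyl member: a chain of three nitrogen atoms, N5, N1 and N4, each bearing one methyl group, with a formal positive charge on the central N1 and a formal negative charge on the terminal N4, while N5 is joined to N1 by a double bond. The alkene in each member has the same core, a terminal methylene carbon C6 doubly bonded to C7, which bears one hydrogen and one substituent. In both reactions two new bonds form, N5-C6 and N4-C7, and they link the ends of the nitrogen chain to the two alkene carbons. As drawn, no pair of atoms comes apart: N5-N1 drops to a single bond, and C6-C7 drops to a single bond. The one change is the group on C7. In the methylseleno member, C7 carries a selenium atom that bears a methyl group; in the cyanomethyl member, C7 carries a methylene carbon that bears a cyano group. In each case the group stands directly on C7, an atom that gains a bond. Each product is a neutral saturated ring of five atoms, N4, N1, N5, C6 and C7, with the varied group on the ring carbon C7.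

Electronic energy and the gas phase hold for every barrier here; the energies at both levels rest on the geometries optimised at B3LYP-D3(BJ)/def2-SVP; for either member a barrier is the height above the separated molecules; two barriers that lie 1.0 kcal/mol or less apart count as too close to call. The methylseleno member comes to a barrier of 13.1 kcal/mol at B3LYP-D3(BJ)/def2-SVP, the cyanomethyl member to one of 12.1 kcal/mol, a gap of 1.0 kcal/mol: too close to call. At B3LYP-D3(BJ)/def2-TZVP one finds a barrier of 18.1 kcal/mol for the methylseleno member and of 17.0 kcal/mol for the cyanomethyl member; the cyanomethyl member's is the lower by 1.1 kcal/mol. The methylseleno member's barrier moves by +5.0 kcal/mol from B3LYP-D3(BJ)/def2-SVP to B3LYP-D3(BJ)/def2-TZVP, the cyanomethyl member's by +4.9 kcal/mol: the gap (the cyanomethyl member's barrier less the methylseleno member's) goes from -1.0 kcal/mol to -1.1 kcal/mol and so moves by 0.1 kcal/mol. Taking the counted pairs of the class together, 189 pairs of 162 reactions, barriers move by 6.3 kcal/mol in the median, gaps by 0.7 kcal/mol, each taken without its sign; in eight of ten pairs the gap moves by 1.3 kcal/mol at most; among the 117 pairs with a called gap at B3LYP-D3(BJ)/def2-SVP the order is the same at B3LYP-D3(BJ)/def2-TZVP for 86, the other way round for none and too close to call for 31; the count holds this pair too. If a further pair of this class is in question, the gap at B3LYP-D3(BJ)/def2-SVP carries over to B3LYP-D3(BJ)/def2-TZVP as it is, within 1.3 kcal/mol in eight cases of ten; a barrier by itself moves by 6.3 kcal/mol in the median, at least twice as far as a gap (0.7 kcal/mol); how true either level is lies outside these numbers. With 0.1 kcal/mol, the move of this pair's gap lies within the 1.3 kcal/mol that eight of ten keep; and an order that cannot be called at B3LYP-D3(BJ)/def2-SVP is called at B3LYP-D3(BJ)/def2-TZVP: the lower barrier is the cyanomethyl member's.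

How often such an estimate holds was counted on some computed cases of the class; for further cases it may hold less often.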